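Let us start with what is on the board: `N#CC[C@H:3]([CH:5]=[CH2:6])[S:1][C:4]#[N:7]>>N#CC/[CH:3]=[CH:5]/[CH2:6][N:7]=[C:4]=[S:1]`. On the left, C3 carries the sulfur S1, a cyanomethyl group and the alkene carbon C5, and C5 is double-bonded to the methylene end C6. S1 also holds the cyano carbon C4, which is triple-bonded to N7. On the right, N7 is bonded to C6, C4 is double-bonded to both N7 and S1, and the alkene joins C3 and C5.

As drawn, from left to right, this step is a [3,3]-sigmatropic rearrangement of an allylic cyanate or thiocyanate to an isocyanate or isothiocyanate.

We can read the bond changes from the drawing: N7-C6 forms, S1-C3 breaks, C4-S1 rises to a double bond, C3-C5 rises to a double bond, and C5-C6 drops to a single bond. At the transition state the reacting atoms form a ring of six atoms.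

How far downhill should this run? The forecaster reasoned that a carbon-sulfur single bond and a carbon-nitrogen triple bond should trade favourably for the two double bonds of the heterocumulene. It expected the move of the alkene to an internal trans position to add a small further stabilisation. It expected no large extra gain from conjugation in the product. Turning to the climb, the forecaster reasoned that the cyanomethyl group on C3 should weaken the S1-C3 bond slightly. It expected this to lower the barrier a little.

Now we want a number. The setting, unless another is named: electronic energy, ωB97M-V/def2-TZVP//B3LYP-D3(BJ)/def2-SVP, the gas phase, with a barrier measured from the reactant at its lowest located minimum. The calculation gives a barrier that comes to 26.1 kcal/mol in electronic energy above the reactant at its lowest located minimum at ωB97M-V/def2-TZVP//B3LYP-D3(BJ)/def2-SVP in the gas phase. The blind forecast of 24.0 kcal/mol for the barrier in electronic energy above the reactant at its lowest located minimum at ωB97M-V/def2-TZVP//B3LYP-D3(BJ)/def2-SVP in the gas phase turned out 2.1 kcal/mol too low.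

That same saddle point can be quoted in other kinds of energy, so we go through them in turn. Zero-point energy is the vibrational energy that a molecule keeps even at the bottom of its potential well. With that term included, we have a barrier that comes to 25.9 kcal/mol in electronic energy with zero-point energy above the reactant at its lowest located minimum at ωB97M-V/def2-TZVP//B3LYP-D3(BJ)/def2-SVP in the gas phase. Enthalpy comes next, as a barrier that comes to 25.4 kcal/mol in enthalpy above the reactant at its lowest located minimum at ωB97M-V/def2-TZVP//B3LYP-D3(BJ)/def2-SVP in the gas phase. Then we write down a barrier that comes to 26.7 kcal/mol in free energy (harmonic, 1 atm) above the reactant at its lowest located minimum at ωB97M-V/def2-TZVP//B3LYP-D3(BJ)/def2-SVP in the gas phase. The treatment of the low modes gives us a barrier that comes to 26.4 kcal/mol in free energy (low modes after Grimme, 1 atm) above the reactant at its lowest located minimum at ωB97M-V/def2-TZVP//B3LYP-D3(BJ)/def2-SVP in the gas phase. The standard state is the remaining choice. Here we note a barrier that comes to 26.7 kcal/mol in free energy (harmonic, 1 M) above the reactant at its lowest located minimum at ωB97M-V/def2-TZVP//B3LYP-D3(BJ)/def2-SVP in the gas phase. The final entry in this column is a barrier that comes to 26.4 kcal/mol in free energy (low modes after Grimme, 1 M) above the reactant at its lowest located minimum at ωB97M-V/def2-TZVP//B3LYP-D3(BJ)/def2-SVP in the gas phase.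

Now we keep the structures and change the method. Level after level on the same structures (the saddle point and the minima on both sides, from B3LYP-D3(BJ)/def2-SVP), the barrier in electronic energy above the reactant at its lowest located minimum in the gas phase reads 17.4 kcal/mol at B3LYP-D3(BJ)/def2-SVP, 16.4 kcal/mol at B3LYP-D3(BJ)/6-31G(d), 25.1 kcal/mol at M06-2X/def2-TZVP and 26.1 kcal/mol at ωB97M-V/def2-TZVP. Two shifts go beside that. From B3LYP-D3(BJ)/def2-SVP to B3LYP-D3(BJ)/6-31G(d)//B3LYP-D3(BJ)/def2-SVP the barrier, counted from the reactant at its lowest located minimum, moves by 1.0 kcal/mol: the two values count as about the same; both barriers are in electronic energy in the gas phase. From B3LYP-D3(BJ)/def2-SVP to M06-2X/def2-TZVP//B3LYP-D3(BJ)/def2-SVP the barrier, counted from the reactant at its lowest located minimum, rises by 7.7 kcal/mol; both barriers are in electronic energy in the gas phase.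

Where does the step lead? The path ends on a -6.0 kcal/mol reaction energy in electronic energy between the minima at the two ends of the path at ωB97M-V/def2-TZVP//B3LYP-D3(BJ)/def2-SVP in the gas phase. Beside it stands a -13.7 kcal/mol reaction energy in electronic energy between the minima at the two ends of the path at B3LYP-D3(BJ)/def2-SVP in the gas phase. We also note a -5.6 kcal/mol reaction energy in electronic energy between the reactant and the product, each at its lowest located minimum at ωB97M-V/def2-TZVP//B3LYP-D3(BJ)/def2-SVP in the gas phase. The blind forecast of -10.0 kcal/mol for the reaction energy in electronic energy between the reactant and the product, each at its lowest located minimum at ωB97M-V/def2-TZVP//B3LYP-D3(BJ)/def2-SVP in the gas phase turned out 4.4 kcal/mol too low.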